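Start with what sits around the reacting atoms. In `CN(O)[CH:5](N)[OH:8]` the carbon C5 carries four different things: the hydrogen H5, the hydroxyl oxygen O8 with its hydrogen H8, an amino group, and a nitrogen that itself bears a methyl group and a hydroxyl group. The partner is propene, `[CH2:7]=[CH:4]C`, in which C4 is the inner alkene carbon next to the methyl group and C7 is the terminal methylene end. Written with labels, the step is `C[CH:4]=[CH2:7].CN(O)[CH:5](N)[OH:8]>>CN(O)[C:5](N)=[O:8].C[CH2:4][CH3:7]`.

Two bonds form and two break. H5 moves across: H5-C5 breaks and C4-H5 forms. H8 moves as well: H8-O8 breaks and C7-H8 forms. On the donor side C5-O8 rises to a double bond, and in the alkene C4-C7 drops to a single bond. The products are `CN(O)[C:5](N)=[O:8]` and propane, `C[CH2:4][CH3:7]`. The reacting atoms C5, H5, C4, C7, H8 and O8 form a ring of six atoms at the transition state.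

What would one expect from the drawings alone? The forecaster reasoned that the six reacting atoms close one cyclic arrangement, so that the path would run in one stage. The forecaster pictured H8 leaving oxygen as a proton and H5 leaving as a hydride pushed out by the two nitrogen lone pairs next to C5. It reasoned that the terminal carbon C7 would take the proton, since the positive charge would then rest on the secondary carbon C4. The forecaster concluded that C7-H8 would change before H5-C5. On the height of the climb, the forecaster thought that a plain alkene should be a poor taker of a proton, and it thought that the nitrogen groups on C5 would ease the cost. The forecaster judged that the energy release would pull the transition state toward the reactant side, but it concluded that the transition state would be central.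

Now the path itself, with two conventions set down beforehand. For the energies, what follows is electronic energy at B3LYP-D3(BJ)/def2-SVP in the gas phase wherever nothing else is named, with each barrier counted from the complex of the two partners. For the bonds, bond orders are Wiberg bond orders in the IAO basis and charges are IAO charges.

The place to look on the way up is the pair of gaps between the two hydrogens and the alkene carbons, set against the two bonds that still keep them on the donor: at 25% of the stretch of the path in which the bonds change the electronic energy at B3LYP-D3(BJ)/def2-SVP in the gas phase is 19.7 kcal/mol above the complex of the two partners, with C4-H5 at 1.71 Å (bond order 0.10), C7-H8 at 1.68 Å (0.13), H5-C5 at 1.10 Å (0.82), H8-O8 at 1.01 Å (0.73).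

Next, look at the same four bonds near the top of the path, where each hydrogen lies between its old partner and its new one: at 50% of that stretch the energy is 29.8 kcal/mol, with C4-H5 at 1.44 Å (bond order 0.41), C7-H8 at 1.34 Å (0.48), H5-C5 at 1.29 Å (0.52), H8-O8 at 1.25 Å (0.41).

How many stages does this path have? The blind forecast that the path would run in one stage holds: the path has a single stage. As for where the top lies, the forecast that the transition state would be central holds: judged by how far the bond changes have come, the transition state is central.

Do the two new bonds to carbon keep pace? In the calculation, along the path C7-H8 and C4-H5 change together. On the sequence of the proton side and the hydride side: the blind forecast that C7-H8 would change before H5-C5 along the path stays open: the calculation does not settle it.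

That leaves the height. The path's own top corresponds to a barrier of 30.2 kcal/mol in electronic energy above the complex of the two partners at B3LYP-D3(BJ)/def2-SVP in the gas phase. A single-point energy on the same geometries yields a barrier of 38.5 kcal/mol in electronic energy above the complex of the two partners at ωB97M-V/def2-TZVP//B3LYP-D3(BJ)/def2-SVP in the gas phase. Regarding the height at the level of the geometry, the blind forecast of 32.0 kcal/mol for the barrier in electronic energy above the complex of the two partners at B3LYP-D3(BJ)/def2-SVP in the gas phase was 1.8 kcal/mol too high, which counts as a hit.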